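`CC(C)[C:2]#[N+:5][CH2-:6].C/[N:3]=[CH:7]/CC(F)(F)F`

Start with the bonds you have to account for. Two have to be made, C2-C7 and C6-N3, and none is drawn as breaking outright, while C7-N3 drops to a single bond and C2-N5 drops from a triple to a double bond. Here is the whole reaction as drawn, with labels on the reacting atoms: `CC(C)[C:2]#[N+:5][CH2-:6].C/[N:3]=[CH:7]/CC(F)(F)F>>CC(C)[C:2]1=[N:5][CH2:6][N:3](C)[C@H:7]1CC(F)(F)F`. As drawn, from left to right, this step is a 1,3-dipolar cycloaddition of a nitrile ylide to an imine.

Now read the two structures atom by atom, as you would at the board. In the nitrile ylide `CC(C)[C:2]#[N+:5][CH2-:6]`, C2 carries an isopropyl group and is triple-bonded to N5. N5 holds a formal plus charge and is bonded to C6, a methylene carbon with a formal minus charge. In the imine `C/[N:3]=[CH:7]/CC(F)(F)F`, N3 carries a methyl group and is double-bonded to C7, and C7 carries a methylene group that ends in a trifluoromethyl group. Next, take the product `CC(C)[C:2]1=[N:5][CH2:6][N:3](C)[C@H:7]1CC(F)(F)F`, which has a ring of five atoms. Walk round it with me: C2 is joined to N5, N5 to C6, C6 to N3, N3 to C7, and C7 back to C2. Notice that both formal charges are gone from the drawing, and that N3 keeps its methyl group.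

Before you follow the path, here are two conventions. By bond order is meant the Wiberg bond order in the IAO basis. The setting, unless another is named: electronic energy, B3LYP-D3(BJ)/def2-SVP, the gas phase, with a barrier measured from the complex of the two partners.

Keep your eye on C2-C7 and C6-N3 as you walk from the reactant end. 24% of the way along the stretch of the path in which the bonds change, the electronic energy at B3LYP-D3(BJ)/def2-SVP in the gas phase lies 8.5 kcal/mol above the complex of the two partners; C2-C7 measures 2.53 Å (bond order 0.12), C6-N3 measures 2.75 Å (0.08).

Where does the transition state lie? 48% of the stretch of the path in which the bonds change lies before the transition state. How high is the climb to it? In the calculation it comes out as a 10.9 kcal/mol barrier at B3LYP-D3(BJ)/def2-SVP in the gas phase, in electronic energy, above the complex of the two partners. Beside it stands a 10.5 kcal/mol barrier at ωB97M-V/def2-TZVP//B3LYP-D3(BJ)/def2-SVP in the gas phase, in electronic energy, above the complex of the two partners.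

How far have the two forming bonds come at that saddle point? Early or late is judged here by the bond orders: on average the two forming bonds have come 26% of their way at the transition state (early under 40%, late over 60%), which makes it early; the place on the way, in per cent of the stretch, is a second measure.

Do C2-C7 and C6-N3 change one after the other, or at the same time? Along the path C2-C7 and C6-N3 change together. C2-C7 is half changed at 62% of the stretch of the path in which the bonds change, and C6-N3 is half changed at 64% of that stretch. The path has a single stage.

Now look once again at C2-C7 and C6-N3. 75% of the way along the stretch of the path in which the bonds change, the electronic energy at B3LYP-D3(BJ)/def2-SVP in the gas phase lies 4.1 kcal/mol below the complex of the two partners; C2-C7 measures 2.00 Å (bond order 0.68), C6-N3 measures 1.92 Å (0.69). From the point at 75% of that stretch the energy has 50.4 kcal/mol yet to fall to the minimum at the product end of the path. The calculation gives a -54.5 kcal/mol reaction energy at B3LYP-D3(BJ)/def2-SVP in the gas phase, in electronic energy, between the minima at the two ends of the path. On the same geometries the more reliable ωB97M-V/def2-TZVP gives this step a reaction energy of -62.0 kcal/mol.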